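Look at the drawn structures with me. The reactant is `CC(C)(O)CCC#N`, and with labels on the reacting atoms it is `CC(C)(O)C[CH2:7][C:4]#[N:5]`. What sits on the reacting atoms? C7 is a methylene carbon, and it carries the cyano group through the carbon C4, which is triply bonded to the nitrogen N5. On its other side C7 is joined to a further methylene, and that one leads to a carbon bearing two methyl groups and a hydroxyl group. The product is `CC(C)(O)C[CH2:7][N+:5]#[C-:4]`, where the same methylene is joined to N5, which is drawn with a positive formal charge, while C4 is drawn with a negative one. Two bonds are at stake. C7-N5 forms. C7-C4 breaks. The rest of the chain is drawn the same on both sides.

What would somebody say who had only these drawings? The forecaster pictured the cyano unit pivoting on C7 while staying attached to the chain. It reasoned that C7 would take on cationic character on the way, and that the carbon bearing the hydroxyl group would be too remote to help. The forecaster therefore expected the barrier of an unassisted migration of a primary alkyl carbon. The forecaster assumed the product to lie above the reactant, so it expected a late transition state. It reasoned that the old bond should begin to stretch before the nitrogen could reach the migrating carbon, so that C7-C4 would change before C7-N5. The forecaster thought of the motion as one continuous slide, and it expected a path in one stage.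

Now you can walk along the computed path. Two conventions are needed for that. On the energies: unless something else is named, an energy here is an electronic energy at B3LYP-D3(BJ)/def2-SVP in the gas phase, and a barrier is counted from the minimum at the reactant end of the path. On the electronic quantities: the charges are IAO charges and the bond orders are of Wiberg's kind, in the IAO basis.

Where do C7, C4 and N5 stand on the reactant side of the stretch? In the calculation, at 24% of the stretch of the path in which the bonds change the electronic energy at B3LYP-D3(BJ)/def2-SVP in the gas phase is 57.8 kcal/mol above the minimum at the reactant end of the path, with C7-N5 at 2.04 Å (bond order 0.21), C7-C4 at 1.66 Å (0.79). Keep your eye on the same two distances and move on toward the middle of the stretch. There, at 49% of that stretch the energy is 63.0 kcal/mol, with C7-N5 at 1.81 Å (bond order 0.52), C7-C4 at 1.86 Å (0.46).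

Where along this stretch is the saddle point? The transition state lies at 43% of the stretch of the path in which the bonds change. On that position, the blind forecast that the transition state would be late does not hold: judged by how far the bond changes have come, the transition state is central.

Which bond is it that moves ahead of the other? C7-C4 reaches half of its change at 43% of the stretch of the path in which the bonds change, and C7-N5 reaches half of its change at 49% of that stretch. As to the sequence: the blind forecast that C7-C4 would change before C7-N5 along the path has the numbers leaning in its favour: they put C7-C4 ahead, though not by enough on every measure for a firm call.

Does the path show any pause on the way? The forecast that the path would run in one stage holds: along the path the bonds change in one stage.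

How high is the climb? The optimised path has a 63.5 kcal/mol barrier in electronic energy above the minimum at the reactant end of the path at B3LYP-D3(BJ)/def2-SVP in the gas phase. On the same geometries the second functional yields a 58.5 kcal/mol barrier in electronic energy above the minimum at the reactant end of the path at ωB97M-V/def2-TZVP//B3LYP-D3(BJ)/def2-SVP in the gas phase. For the height itself, the blind forecast of 62.0 kcal/mol for the barrier in electronic energy above the minimum at the reactant end of the path at B3LYP-D3(BJ)/def2-SVP in the gas phase came out 1.5 kcal/mol too low, which counts as a hit.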